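`Fc1c(F)c(F)c(/[CH:4]=[CH:6]/[O:1][CH2:3][C:9]#[CH:5])c(F)c1F>>Fc1c(F)c(F)c([C@@H:4]([CH:5]=[C:9]=[CH2:3])[CH:6]=[O:1])c(F)c1F`

`CCOC(=O)/[CH:4]=[CH:6]/[O:1][CH2:3][C:9]#[CH:5]>>CCOC(=O)[C@H:4]([CH:5]=[C:9]=[CH2:3])[CH:6]=[O:1]`

One class holds both reactions shown: taken from left to right as drawn, either one is a propargyl Claisen-type [3,3]-sigmatropic rearrangement to an allene.

The pentafluorophenyl member and the ethoxycarbonyl member have the same chain of six labelled atoms on the left-hand side: C4 is double-bonded to C6, C6 is bonded to O1, O1 to C3, C3 to C9, and C9 is triple-bonded to the terminal C5. Each left-hand side is an open-chain enol ether whose oxygen O1 carries a propargyl group. Each right-hand side is an aldehyde, with C6 as its carbonyl carbon and O1 as its oxygen, and it also holds an allene made up of C5, C9 and C3, with C3 as a methylene end. The bond C4-C5 forms and O1-C3 breaks. C6-O1 rises to a double bond and C4-C6 drops to a single bond. C3-C9 rises to a double bond, and C9-C5, triple on the left-hand side, is a double bond on the right-hand side. The one group that is changed stands on C4: a pentafluorophenyl ring, bonded through a ring carbon, in the pentafluorophenyl member, and an ethoxycarbonyl group, bonded through its carbonyl carbon, in the ethoxycarbonyl member. On both sides it sits directly on an atom whose bonds change. On the right-hand side, C4 carries this group, one hydrogen, the aldehyde carbon C6 and the allene carbon C5.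

For both members the reaction energy is taken between the reactant and the product, each at its lowest located minimum, right-hand side less left-hand side; reaction energies are ranked with their signs, the more negative being the lower, and not ranked at 1.0 kcal/mol or less apart; what is compared throughout is the electronic reaction energy in the gas phase; the same structures, those optimised at B3LYP-D3(BJ)/def2-SVP, are used at both levels. At M06-2X/def2-TZVP the pentafluorophenyl member shows a reaction energy of -15.6 kcal/mol, the ethoxycarbonyl member one of -12.4 kcal/mol: the pentafluorophenyl member is lower in reaction energy by 3.2 kcal/mol. At ωB97M-V/def2-TZVP, -19.7 kcal/mol is computed as the reaction energy of the pentafluorophenyl member, -15.7 kcal/mol as that of the ethoxycarbonyl member, so that the pentafluorophenyl member lies 4.0 kcal/mol lower. Subtracting the pentafluorophenyl member's reaction energy from the ethoxycarbonyl member's gives the energy of a formal exchange: the ethoxycarbonyl member's reaction forwards, the pentafluorophenyl member's backwards. The step from M06-2X/def2-TZVP to ωB97M-V/def2-TZVP changes the reaction energy of the pentafluorophenyl member by -4.1 kcal/mol and that of the ethoxycarbonyl member by -3.3 kcal/mol; the difference between the two changes by 0.8 kcal/mol, from +3.2 kcal/mol to +4.0 kcal/mol. The count for this class covers 79 pairs built from 54 reactions: by size, reaction energies shift by 3.3 kcal/mol in the median and differences change by 0.3 kcal/mol; eight in ten differences change by no more than 0.5 kcal/mol; a lower member is named at M06-2X/def2-TZVP in 70 pairs; at ωB97M-V/def2-TZVP that member stays lower in 69, gives way in none, and the call is too close in 1; that count includes this pair. If the pair is a new one of this class, the difference at ωB97M-V/def2-TZVP can be put equal to the one at M06-2X/def2-TZVP, a rule that is off by 0.5 kcal/mol or less eight times out of ten; the ranking is kept in 69 of 70 ranked pairs; for a single reaction energy the median shift is 3.3 kcal/mol, two times the difference's 0.3 kcal/mol or more; what is measured is the change of level, not the error of either level. Held against that rule, this pair's difference changes by 0.8 kcal/mol, outside the rule's 0.5 kcal/mol; the ranking is the same both times: the pentafluorophenyl member lies lower at M06-2X/def2-TZVP and at ωB97M-V/def2-TZVP.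

How often such an estimate holds was counted on some computed cases of the class; for further cases it may hold less often.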